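I read the left side of the drawing now: `CC(=O)/[CH:1]=[N+:9](\C)[CH2-:5]`. An acetyl group sits on C1 and a methyl group sits on N9. C5 is a methylene end with the formal negative charge, and N9 has the formal positive charge. The partner is `C/[CH:3]=[CH:6]/C`, with a methyl group on C3 and another on C6. The full step is `CC(=O)/[CH:1]=[N+:9](\C)[CH2-:5].C/[CH:3]=[CH:6]/C>>CC(=O)[C@@H:1]1[N:9](C)[CH2:5][C@H:6](C)[C@H:3]1C`. As drawn, from left to right, this step is a 1,3-dipolar cycloaddition of an azomethine ylide to an alkene.

I count the changes. C1-C3 forms. C5-C6 forms. C3-C6 drops to a single bond, and so does C1-N9. So a five-membered ring closes, made of C1, N9, C5, C6 and C3. It carries the acetyl group on C1 and methyl groups on C3, C6 and N9.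

Now I need a saddle point. The calculation has one, optimised at B3LYP-D3(BJ)/def2-SVP, and the minima on both sides were optimised at that level too. Its shape is s-cis: the oxygen of the carbonyl group on C1 stands on the same side of its bond to C1 as the double bond C1-N9. Every other level I meet is a single point on those geometries.

Three questions are open. How high is the barrier at the level that found the geometries? How far does that number differ at the other levels? What does each level give for the reaction energy?

Unless something else is named, an energy here is an electronic energy at B3LYP-D3(BJ)/def2-SVP in the gas phase and a barrier is counted from the separated molecules. I begin at home, where the calculation gives a 2.7 kcal/mol barrier at B3LYP-D3(BJ)/def2-SVP in the gas phase, in electronic energy, above the separated molecules. Beside it stands a -52.5 kcal/mol reaction energy at B3LYP-D3(BJ)/def2-SVP in the gas phase, in electronic energy, between the separate, relaxed molecules of the two sides.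

I keep the basis set for the next look. This step now has a 13.1 kcal/mol barrier at B3LYP/def2-SVP//B3LYP-D3(BJ)/def2-SVP in the gas phase, in electronic energy, above the separated molecules. Its companion is a -43.1 kcal/mol reaction energy at B3LYP/def2-SVP//B3LYP-D3(BJ)/def2-SVP in the gas phase, in electronic energy, between the separate, relaxed molecules of the two sides. I write down the shift: from B3LYP-D3(BJ)/def2-SVP to B3LYP/def2-SVP//B3LYP-D3(BJ)/def2-SVP the barrier, counted from the separated molecules, rises by 10.4 kcal/mol; both barriers are in electronic energy in the gas phase.

Three levels remain. I take M06-2X/6-311+G(d,p) next, then the two that share a basis set, PBE0-D3(BJ)/def2-TZVP and ωB97M-V/def2-TZVP.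

The step comes out with a 5.0 kcal/mol barrier at M06-2X/6-311+G(d,p)//B3LYP-D3(BJ)/def2-SVP in the gas phase, in electronic energy, above the separated molecules. Its partner number is a -58.4 kcal/mol reaction energy at M06-2X/6-311+G(d,p)//B3LYP-D3(BJ)/def2-SVP in the gas phase, in electronic energy, between the separate, relaxed molecules of the two sides. I note the shift: from B3LYP-D3(BJ)/def2-SVP to M06-2X/6-311+G(d,p)//B3LYP-D3(BJ)/def2-SVP the barrier, counted from the separated molecules, rises by 2.3 kcal/mol; both barriers are in electronic energy in the gas phase.

On to the first of the pair, with a 4.3 kcal/mol barrier at PBE0-D3(BJ)/def2-TZVP//B3LYP-D3(BJ)/def2-SVP in the gas phase, in electronic energy, above the separated molecules. Next to it I place a -57.4 kcal/mol reaction energy at PBE0-D3(BJ)/def2-TZVP//B3LYP-D3(BJ)/def2-SVP in the gas phase, in electronic energy, between the separate, relaxed molecules of the two sides. Again I note the shift: from B3LYP-D3(BJ)/def2-SVP to PBE0-D3(BJ)/def2-TZVP//B3LYP-D3(BJ)/def2-SVP the barrier, counted from the separated molecules, rises by 1.6 kcal/mol; both barriers are in electronic energy in the gas phase.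

The last level brings a 6.7 kcal/mol barrier at ωB97M-V/def2-TZVP//B3LYP-D3(BJ)/def2-SVP in the gas phase, in electronic energy, above the separated molecules. With it comes a -60.7 kcal/mol reaction energy at ωB97M-V/def2-TZVP//B3LYP-D3(BJ)/def2-SVP in the gas phase, in electronic energy, between the separate, relaxed molecules of the two sides. One shift remains: from B3LYP-D3(BJ)/def2-SVP to ωB97M-V/def2-TZVP//B3LYP-D3(BJ)/def2-SVP the barrier, counted from the separated molecules, rises by 4.0 kcal/mol; both barriers are in electronic energy in the gas phase.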